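The bonds to be made and broken are named by the atom labels of the reaction as drawn: `CO[C:3]1=[CH:9][C:8](C)(C)[S:1][CH:6]=[CH:5]1>>CO/[C:3]([CH:9]=[C:8](C)C)=[CH:5]/[CH:6]=[S:1]`. The step drawn here, read from left to right, is a six-electron ring opening of a 2H-thiopyran, in which the bond from sulfur to the saturated ring carbon breaks, to an open-chain thiocarbonyl compound with a cis middle double bond.

The reactant is a six-membered ring of five carbon atoms and one sulfur atom, with two carbon-carbon double bonds. The sulfur atom, S1, is bonded to C6 and C8. C8 bears two methyl groups and no hydrogen, and its other ring neighbour is C9. C3, which stands between C9 and C5, bears a methoxy group through its oxygen, while C5, C6 and C9 each bear one hydrogen. The product is an open chain of six atoms in the order S1, C6, C5, C3, C9, C8, with three double bonds, one of them to sulfur. S1-C8 is lost, and S1 and C8 become the two ends of that chain, with C6 as the sole neighbour of S1. No new connection between atoms appears on the product side. S1-C6 rises to a double bond, as do C8-C9 and C3-C5. C9-C3 drops to a single bond, and so does C5-C6.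

The two levels differ in how the energy is computed, not in the structures: the geometries are those of B3LYP-D3(BJ)/def2-SVP; electronic energies in the gas phase are used throughout; by reaction energy is meant the difference between the reactant and the product, each at its lowest located minimum. At M06-2X/def2-TZVP this step's reaction energy is 12.8 kcal/mol; at ωB97M-V/def2-TZVP it is 14.3 kcal/mol; that is a shift of +1.5 kcal/mol. Among the 290 steps counted for this class, the shift has its median at +1.4 kcal/mol; +0.8 kcal/mol to +1.7 kcal/mol holds eight of ten; among those counted, this step lies inside that span. For a further step of this class, add 1.4 kcal/mol to the value at M06-2X/def2-TZVP, and the result estimates that step's reaction energy at ωB97M-V/def2-TZVP, with a margin of 0.6 kcal/mol, as far as that span reaches from the median; the margin is on the shift between the two levels alone, not on how accurate either level is. Worked on this step, 12.8 kcal/mol plus 1.4 kcal/mol makes 14.2 kcal/mol; the value computed at ωB97M-V/def2-TZVP is 14.3 kcal/mol; the difference, 0.1 kcal/mol, is inside the margin.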